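`CC(=O)[C:1]#[N+:8][O-:6].FC(F)(F)C(F)(F)[CH:4]=[CH2:5]`

Let us draw the ring of five reacting atoms before anything else: C1, N8 and O6 from `CC(=O)[C:1]#[N+:8][O-:6]`, C4 and C5 from `FC(F)(F)C(F)(F)[CH:4]=[CH2:5]`. C1 carries the acetyl group, and O6 holds the formal negative charge next to the positive N8. C4 carries the pentafluoroethyl group, while C5 is the methylene end of the alkene. Two new bonds close the ring: C1-C5 forms and O6-C4 forms. On the board, C1-N8 drops to a double bond and C5-C4 drops to a single bond. What we end with is `CC(=O)C1=NO[C@@H](C(F)(F)C(F)(F)F)C1`, a five-membered heterocycle.

There is one saddle point, then. How high is it, and what do we mean when we ask that? Which kind of energy, and counted from where? We fix a convention before we write any value down: the level is ωB97M-V/def2-TZVP//B3LYP-D3(BJ)/def2-SVP in the gas phase and the energies are given in electronic energy, unless something else is named; a barrier is counted from the separated molecules.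

Within that convention the calculation gives a 9.0 kcal/mol barrier in electronic energy above the separated molecules at ωB97M-V/def2-TZVP//B3LYP-D3(BJ)/def2-SVP in the gas phase. That is our reference line on the board.

Now we walk through the kinds of energy. Zero-point energy is the vibrational energy that a molecule keeps even in its ground vibrational state. With that term included we obtain a 9.6 kcal/mol barrier in electronic energy with zero-point energy above the separated molecules at ωB97M-V/def2-TZVP//B3LYP-D3(BJ)/def2-SVP in the gas phase. Next on the board stands a 9.2 kcal/mol barrier in enthalpy above the separated molecules at ωB97M-V/def2-TZVP//B3LYP-D3(BJ)/def2-SVP in the gas phase.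

What happens on the way to free energy? For the same saddle point we write a 22.5 kcal/mol barrier in free energy (harmonic, 1 atm) above the separated molecules at ωB97M-V/def2-TZVP//B3LYP-D3(BJ)/def2-SVP in the gas phase. Treating the low modes differently, we have a 23.4 kcal/mol barrier in free energy (low modes after Grimme, 1 atm) above the separated molecules at ωB97M-V/def2-TZVP//B3LYP-D3(BJ)/def2-SVP in the gas phase. The standard state is the remaining choice of this kind, and with the harmonic treatment we find a 20.7 kcal/mol barrier in free energy (harmonic, 1 M) above the separated molecules at ωB97M-V/def2-TZVP//B3LYP-D3(BJ)/def2-SVP in the gas phase. Both changes at once leave us with a 21.5 kcal/mol barrier in free energy (low modes after Grimme, 1 M) above the separated molecules at ωB97M-V/def2-TZVP//B3LYP-D3(BJ)/def2-SVP in the gas phase.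

So much for the kind of energy; now the starting point of the count. The two partners form a complex on their way to the saddle point, and that complex is a zero of its own. From there the computed climb is a 14.3 kcal/mol barrier in electronic energy above the complex of the two partners at ωB97M-V/def2-TZVP//B3LYP-D3(BJ)/def2-SVP in the gas phase. Beside it on the board we write a 17.6 kcal/mol barrier in free energy (harmonic, 1 M) above the complex of the two partners at ωB97M-V/def2-TZVP//B3LYP-D3(BJ)/def2-SVP in the gas phase.

How far apart do the two zeros lie at the level of the geometries themselves? There, counted from the complex of the two partners the barrier in electronic energy at B3LYP-D3(BJ)/def2-SVP in the gas phase is 7.6 kcal/mol higher than counted from the separated molecules. The depth of the complex is no sharp number here: in a double-zeta basis close partners borrow each other's basis functions, and that lowers both the complex and the transition state by a few kcal/mol against the separated molecules.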